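I start with what the forecaster had in hand. It had the structures and the list of bonds that change. It had no number from any calculation. I begin where it began, with the drawing. The reaction as drawn is `C=[C:4](C)[C:6](=O)O.[CH3:3][NH:1][NH2:8]>>[NH:1]=[CH2:3].C=[CH:4]C.O=[C:6](O)[NH2:8]`. Partner A is `[CH3:3][NH:1][NH2:8]`, which bears N1, C3, N8 and H3, and partner B is `C=[C:4](C)[C:6](=O)O`, which bears C4 and C6.

I read the atoms one at a time. In partner A, C3 is a methyl carbon and carries H3. C3 is bonded to N1, and N1 is bonded to the terminal nitrogen N8. In partner B, C4 is an alkene carbon. C4 also carries a methyl group and the carboxyl carbon C6.

Now the bonds. H3-C4 forms and N8-C6 forms. C3-H3 breaks, N1-N8 breaks and C6-C4 breaks. C3-N1 rises to a double bond. So H3 moves from C3 to C4, and the carboxyl group moves from C4 to N8. Six atoms make the ring of the transition state: H3, C3, N1, N8, C6 and C4. Three molecules come out at the far side.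

That is all the drawing gives me. Now the forecaster's reasoning, step by step. The forecaster pictured one cyclic shift with no charged intermediates. The forecaster reasoned that the step would have to pay for three sigma cleavages. It argued that the hydrogen would come from a saturated carbon and not from a heteroatom. It judged that nothing in the partners would stabilise the ring. The forecaster concluded that this many-bond reorganisation would set the barrier. It guessed a figure from that.

Next came the position of the saddle point. The forecaster reasoned that the step would be close to thermoneutral. It pictured a synchronous shift and expected the transition state to lie near the middle of the path.

Then came the two lengths. The forecaster reasoned that a hydrogen passing between two carbons should stand midway at the saddle. It guessed that C3-H3 would be moderately stretched. The forecaster thought N1-N8 would be weak and long from the outset. It guessed that this bond would be well extended at the saddle.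

Now the calculation, and geometry goes first. I take the hydrogen on C3. The path opens with a C3-H3 distance of 1.11 Å at the reactant end of the path and reaches a C3-H3 distance of 1.24 Å at the transition state. The forecast of 1.40 Å for C3-H3 came out 0.16 Å too long.

I move on to the nitrogen-nitrogen bond. The optimised structures give an N1-N8 distance of 1.41 Å at the reactant end of the path and then an N1-N8 distance of 2.00 Å at the transition state. For this stretch, the forecast of 1.95 Å for N1-N8 came out 0.05 Å too short, which counts as a hit.

The carbon-carbon bond is next. It goes from a C6-C4 distance of 1.50 Å at the reactant end of the path to a C6-C4 distance of 1.87 Å at the transition state. I turn to the two forming bonds and find an H3-C4 distance of 1.48 Å and an N8-C6 distance of 1.47 Å. The path closes with an H3-C4 distance of 1.10 Å at the product end of the path and an N8-C6 distance of 1.35 Å.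

Lengths tell me where the atoms stand. Bond orders tell me how far each change has gone. Bond orders are Wiberg bond orders in the IAO basis and charges are IAO charges, at B3LYP-D3(BJ)/def2-SVP. I go through the bonds one by one. N8-C6 has covered 73% of the way to its product bond order at the transition state, and N1-N8 has covered 57% of the way to its product bond order. C6-C4 has covered 47% of the way to its product bond order, and C3-H3 has covered 40% of the way to its product bond order. H3-C4 has covered 32% of the way to its product bond order. On average the several forming and breaking bonds stand at 50% of their change in bond order. The calculation assigns a synchronicity of 0.85 at the transition state. On the look of the saddle point, the blind forecast that the transition state would be central holds: this is a central transition state.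

How does the change run along the path? Along the path the bonds change in one stage. Along the path N8-C6 changes before H3-C4. Along the path N1-N8 lags behind N8-C6. Along the path C6-C4 and H3-C4 change together.

Does charge cross between the partners? Partner A has given up 0.40 e of charge at the transition state, and partner B has taken up 0.40 e of charge at the transition state. The terminal nitrogen shows -0.46 e on N8 at the reactant end of the path and -0.35 e on N8 at the transition state. The migrating hydrogen shows 0.09 e on H3 at the reactant end of the path and 0.20 e on H3 at the transition state. Now the frontier orbitals. The gap from the HOMO of partner A to the LUMO of partner B at B3LYP-D3(BJ)/def2-SVP, 4.7 eV, is smaller than the gap from the HOMO of partner B to the LUMO of partner A at B3LYP-D3(BJ)/def2-SVP, 8.8 eV.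

Energy comes last. Unless something else is named, an energy here is an electronic energy at M06-2X/def2-TZVP on geometries from B3LYP-D3(BJ)/def2-SVP in the gas phase, and a barrier is counted from the separated molecules. I begin with the cost of bending the partners. The electronic distortion energy of partner A at B3LYP-D3(BJ)/def2-SVP in the gas phase, 58.5 kcal/mol, is smaller than that of partner B, 75.9 kcal/mol. Against that stands an electronic interaction energy of -48.6 kcal/mol between the two distorted partners at the transition state at B3LYP-D3(BJ)/def2-SVP in the gas phase.

How high is the climb? On the geometries optimised at B3LYP-D3(BJ)/def2-SVP, the saddle point's and those of the minima on both sides, the barrier in electronic energy above the separated molecules in the gas phase comes to 85.9 kcal/mol at B3LYP-D3(BJ)/def2-SVP, 97.1 kcal/mol at ωB97M-V/def2-TZVP and 97.0 kcal/mol at M06-2X/def2-TZVP. The blind forecast of 75.0 kcal/mol for the barrier in electronic energy above the separated molecules at M06-2X/def2-TZVP//B3LYP-D3(BJ)/def2-SVP in the gas phase came out 22.0 kcal/mol too low.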